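`O=[CH:5][NH:8][CH2:9][NH:3]O`

Bonds to make and break, by label: N3-C5, N8-C5 and C9-N3, all drawn in `O=[CH:5][NH:8][CH2:9][NH:3]O>>[NH:8]=[CH2:9].O=[CH:5][NH:3]O`. The bonds that change in this step: a carbon-nitrogen bond forms, two carbon-nitrogen bonds break and a carbon-nitrogen single bond becomes a double bond; the members of its class, steps that start from one molecule, drawn from a public data set and recomputed here, share this pattern. For the class it counts which bonds change and which of them share an atom, nothing else in the molecule; no member has more than 10 non-hydrogen atoms.

My starting molecule `O=[CH:5][NH:8][CH2:9][NH:3]O` is an open chain of six non-hydrogen atoms, uncharged as drawn. Walking it from the formyl end: C5 carries a double bond to oxygen and one hydrogen, and its remaining bond goes to N8. N8 carries one hydrogen and joins C5 to C9, a methylene carbon. The other neighbour of C9 is N3, and N3 carries one hydrogen and a hydroxyl group. Note to self: C5 and N3 share no bond in the reactant; two atoms, N8 and C9, stand between them in the chain. Now the changes. N3-C5 forms. N8-C5 breaks, C9-N3 breaks as well, and C9-N8 rises to a double bond. At the saddle point C5, N8, C9 and N3 form a ring of four atoms. One molecule gives two: `[CH2:9]=[NH:8]`, an imine whose new double bond joins the methylene carbon C9 to N8, and `O=[CH:5][NH:3]O`, where the formyl carbon C5 now sits on N3, the nitrogen bearing the hydroxyl group.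

Electronic energies in the gas phase, barriers from the minimum at the reactant end of the path; both levels on geometries from B3LYP-D3(BJ)/def2-SVP. At B3LYP/def2-SVP this step's barrier is 60.4 kcal/mol, at B3LYP-D3(BJ)/def2-SVP 59.3 kcal/mol: a move by -1.1 kcal/mol. Among the 162 steps of its class computed alike the median move is -0.7 kcal/mol; between -1.6 kcal/mol and +0.2 kcal/mol lie eight of ten: this step lies inside that span. A median move of -0.7 kcal/mol is less than the scatter around it: the allowance counts for more than the median; take the barrier at B3LYP/def2-SVP of a next step computed alike and add the median of its class; the barrier at B3LYP-D3(BJ)/def2-SVP should lie within 0.9 kcal/mol of that: eight of ten or more of the counted steps lay inside. 1.1 kcal/mol is this step's miss with nothing added, 0.4 kcal/mol its miss with the median added (60.4 kcal/mol gives 59.7 kcal/mol, against 59.3 kcal/mol at B3LYP-D3(BJ)/def2-SVP); the second is within the allowance. This step is itself among the 162 steps counted.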